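Four bonds have to change in `C[C:3]1=[CH:5][C@@H:8](C2OCCO2)[O:6]1>>C[C:3](/[CH:5]=[CH:8]/C1OCCO1)=[O:6]`: O6-C8, O6-C3, C5-C8 and C3-C5. The step drawn here, read from left to right, is a four-electron ring opening of a 2H-oxete.

Start with the left side of the arrow. The reactant is built on a four-membered ring of O6, C3, C5 and C8: one oxygen and three carbons. The ring's double bond runs between C3 and C5. C3 is also joined to O6 and carries a methyl group. C5 carries one hydrogen and no other substituent. C8 is the saturated ring carbon, joined to O6 and C5; it bears a hydrogen and a dioxolane ring, and it is the one stereocentre drawn. The dioxolane is a five-membered ring of two oxygens and three carbons, attached to C8 through the carbon between its two oxygens. Neither that ring nor the methyl group has a bond on the list of changes.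

Now the changes, one at a time. O6-C8 breaks, and that opens the four-membered ring. O6-C3 rises to a double bond. C5-C8 rises to a double bond. C3-C5 drops to a single bond. All four of these are bonds already drawn in the reactant, and no bond forms between atoms that were apart.

The product is an open chain with two new features: a ketone at C3, which now bears the methyl group, O6 and C5, and a trans alkene between C5 and C8, where C8 bears a hydrogen and the dioxolane ring.

Barriers from the reactant at its lowest located minimum, in electronic energy, in the gas phase, on geometries optimised at B3LYP-D3(BJ)/def2-SVP. This step's barrier is 25.8 kcal/mol at B3LYP-D3(BJ)/def2-SVP and 28.3 kcal/mol at ωB97M-V/def2-TZVP: it moves by +2.5 kcal/mol. Eight of ten of the 206 steps of its class computed alike show a move between +2.5 kcal/mol and +4.7 kcal/mol, with a median of +3.3 kcal/mol: this step lies at the lower edge of that span. For a next step of this class computed alike: add the class's median to the barrier at B3LYP-D3(BJ)/def2-SVP and allow for 1.4 kcal/mol: so near the sum came to the barrier at ωB97M-V/def2-TZVP in eight of ten or more of these steps. This step's own sum, 29.1 kcal/mol, misses its barrier at ωB97M-V/def2-TZVP by 0.8 kcal/mol: within the allowance.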